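As drawn, the case is `FC(F)(F)/[CH:3]=[CH:2]/COC/[CH:6]=[CH:1]/[CH:9]=[CH:7]/F>>FC(F)(F)[C@H:3]1[C@@H:7](F)[CH:9]=[CH:1][C@H:6]2COC[C@@H:2]21`. C7 carries a fluorine atom and C3 carries the trifluoromethyl group, and these two carbons are the pair that bonds at one end of the new ring. C2 and C6 each carry a methylene group, and the oxygen links those two methylene groups. The diene runs through C6, C1, C9 and C7, while the alkene consists of C3 and C2, so a chain of three atoms ties the two reacting units to each other.

As drawn, from left to right, this step is an intramolecular Diels-Alder reaction.

C7-C3 forms, and C6-C2 forms as well. C9-C1 rises to a double bond. C7-C9 drops to a single bond, C1-C6 drops to a single bond, and C3-C2 drops to a single bond. The drawn product therefore has a six-membered carbon ring made of C3, C7, C9, C1, C6 and C2, fused to a five-membered ring that contains the oxygen. The fluorine atom and the trifluoromethyl group end up on neighbouring ring carbons.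

The saddle point and the minima on both sides of it were optimised at B3LYP-D3(BJ)/def2-SVP, and each other level named below is a single point on those geometries. The saddle point has the trans shape: the two rings meet at a reacting carbon-carbon bond, and the two atoms on its carbons that lie in neither ring stand on opposite sides of that bond. How high does this saddle point stand above the reactant at the level that located it? What barrier does each other level give on the same structures, and how far does each differ from the first? What reaction energy belongs to each level?

The level is B3LYP-D3(BJ)/def2-SVP in the gas phase, the energies are given in electronic energy and a barrier is counted from the reactant at its lowest located minimum, unless something else is named. For the saddle point itself, the calculation gives a barrier that comes to 22.3 kcal/mol in electronic energy above the reactant at its lowest located minimum at B3LYP-D3(BJ)/def2-SVP in the gas phase. Three single points stand beside it. The series opens with a barrier that comes to 26.0 kcal/mol in electronic energy above the reactant at its lowest located minimum at M06-2X/6-311+G(d,p)//B3LYP-D3(BJ)/def2-SVP in the gas phase. Next comes a barrier that comes to 27.6 kcal/mol in electronic energy above the reactant at its lowest located minimum at M06-2X/def2-TZVP//B3LYP-D3(BJ)/def2-SVP in the gas phase. The third single point yields a barrier that comes to 25.4 kcal/mol in electronic energy above the reactant at its lowest located minimum at ωB97X-D/def2-SVP//B3LYP-D3(BJ)/def2-SVP in the gas phase.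

Now the reaction energies, for the whole passage from the open chain to the two fused rings. The optimised structures themselves yield a -33.1 kcal/mol reaction energy in electronic energy between the reactant and the product, each at its lowest located minimum at B3LYP-D3(BJ)/def2-SVP in the gas phase. Among the single points, the series opens with a -35.4 kcal/mol reaction energy in electronic energy between the reactant and the product, each at its lowest located minimum at M06-2X/6-311+G(d,p)//B3LYP-D3(BJ)/def2-SVP in the gas phase. Next comes a -33.1 kcal/mol reaction energy in electronic energy between the reactant and the product, each at its lowest located minimum at M06-2X/def2-TZVP//B3LYP-D3(BJ)/def2-SVP in the gas phase. Closing the series is a -41.3 kcal/mol reaction energy in electronic energy between the reactant and the product, each at its lowest located minimum at ωB97X-D/def2-SVP//B3LYP-D3(BJ)/def2-SVP in the gas phase.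

The barriers can now be set side by side, in the same order of levels as before. For the opening single point, with B3LYP-D3(BJ)/def2-SVP as the reference, M06-2X/6-311+G(d,p)//B3LYP-D3(BJ)/def2-SVP gives a barrier, counted from the reactant at its lowest located minimum, that is 3.7 kcal/mol higher, in electronic energy in the gas phase. Next, with B3LYP-D3(BJ)/def2-SVP as the reference, M06-2X/def2-TZVP//B3LYP-D3(BJ)/def2-SVP gives a barrier, counted from the reactant at its lowest located minimum, that is 5.3 kcal/mol higher, in electronic energy in the gas phase. For the third single point, with B3LYP-D3(BJ)/def2-SVP as the reference, ωB97X-D/def2-SVP//B3LYP-D3(BJ)/def2-SVP gives a barrier, counted from the reactant at its lowest located minimum, that is 3.1 kcal/mol higher, in electronic energy in the gas phase.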